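Here is my starting point: `C[Si](C)(C)[C:5]1=[CH:4][CH:11]=[CH:12][CH2:13][CH2:10]1.Cl[C:9]#[CH:1]>>C[Si](C)(C)[c:5]1[cH:4][cH:11][cH:12][cH:13][cH:10]1.Cl[CH:9]=[CH2:1]`. Two bonds have to form, H13-C1 and H10-C9. Two have to break, H13-C13 and C10-H10. I read the rest off the drawing. H13 leaves C13 and lands on C1. H10 leaves C10 and lands on C9. C13 and C10 are neighbours in the ring, and C13-C10 gains double-bond character. C1-C9 is drawn triple on the left and double on the right. The trimethylsilyl group stays on C5, and the chlorine stays on C9. As drawn, from left to right, this step is a transfer of two hydrogens from a cyclohexadiene to an alkyne, drawn as one step.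

Now my questions. How high is the saddle point between these two ends? One saddle point can carry several numbers, so which kind of energy am I quoting? How far apart do the kinds stand? And what happens to the number when the geometries stay and the method changes?

I fix my reference now: unless the sentence names something else, read every energy as electronic energy at ωB97M-V/def2-TZVP on geometries from B3LYP-D3(BJ)/def2-SVP in the gas phase and every barrier as measured from the separated molecules. On that footing I have a barrier that comes to 32.8 kcal/mol above the separated molecules, in electronic energy at ωB97M-V/def2-TZVP//B3LYP-D3(BJ)/def2-SVP in the gas phase.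

That is my bare number. I go through the other kinds in order. Zero-point energy is the vibrational energy that a molecule keeps even in its ground state. I put it in and get a barrier that comes to 30.2 kcal/mol above the separated molecules, in electronic energy with zero-point energy at ωB97M-V/def2-TZVP//B3LYP-D3(BJ)/def2-SVP in the gas phase. Enthalpy is my next stop, and there I get a barrier that comes to 29.6 kcal/mol above the separated molecules, in enthalpy at ωB97M-V/def2-TZVP//B3LYP-D3(BJ)/def2-SVP in the gas phase. Free energy comes next, and I write down a barrier that comes to 41.4 kcal/mol above the separated molecules, in free energy (harmonic, 1 atm) at ωB97M-V/def2-TZVP//B3LYP-D3(BJ)/def2-SVP in the gas phase. Now I change the treatment of the low modes, and I note a barrier that comes to 42.0 kcal/mol above the separated molecules, in free energy (low modes after Grimme, 1 atm) at ωB97M-V/def2-TZVP//B3LYP-D3(BJ)/def2-SVP in the gas phase. I move the standard state too. The harmonic treatment then stands at a barrier that comes to 39.5 kcal/mol above the separated molecules, in free energy (harmonic, 1 M) at ωB97M-V/def2-TZVP//B3LYP-D3(BJ)/def2-SVP in the gas phase. The low-mode treatment stands at a barrier that comes to 40.1 kcal/mol above the separated molecules, in free energy (low modes after Grimme, 1 M) at ωB97M-V/def2-TZVP//B3LYP-D3(BJ)/def2-SVP in the gas phase.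

Now the other axis. I keep the structures and change only the method. With the saddle point and the minima on both sides kept as optimised at B3LYP-D3(BJ)/def2-SVP, the barrier in electronic energy above the separated molecules in the gas phase comes to 20.3 kcal/mol at B3LYP-D3(BJ)/def2-SVP, 30.0 kcal/mol at B3LYP/6-31G(d), 22.9 kcal/mol at B3LYP-D3(BJ)/6-31G(d), 25.1 kcal/mol at B3LYP-D3(BJ)/def2-TZVP and 32.8 kcal/mol at ωB97M-V/def2-TZVP. I also want each shift against the level of the geometries themselves, and there are three to take in turn. To begin, in electronic energy in the gas phase, the change from B3LYP-D3(BJ)/def2-SVP to B3LYP/6-31G(d)//B3LYP-D3(BJ)/def2-SVP raises the barrier, counted from the separated molecules, by 9.7 kcal/mol. Then, in electronic energy in the gas phase, the change from B3LYP-D3(BJ)/def2-SVP to B3LYP-D3(BJ)/6-31G(d)//B3LYP-D3(BJ)/def2-SVP raises the barrier, counted from the separated molecules, by 2.6 kcal/mol. Lastly, in electronic energy in the gas phase, the change from B3LYP-D3(BJ)/def2-SVP to B3LYP-D3(BJ)/def2-TZVP//B3LYP-D3(BJ)/def2-SVP raises the barrier, counted from the separated molecules, by 4.8 kcal/mol.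

Where does the step lead? The step has a reaction energy of -62.8 kcal/mol between the minima at the two ends of the path, in electronic energy at B3LYP-D3(BJ)/def2-SVP in the gas phase. The path has a reaction energy of -58.5 kcal/mol between the minima at the two ends of the path, in electronic energy at ωB97M-V/def2-TZVP//B3LYP-D3(BJ)/def2-SVP in the gas phase.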